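The forecaster thought of a polarised carbonyl on seeing these two structures. The step as drawn is `Br[C:9]([CH:3]=[CH2:1])=[CH2:2].FC(F)C[CH:7]=[O:6]>>FC(F)C[C@H:7]1[CH2:2][C:9](Br)=[CH:3][CH2:1][O:6]1`. The step drawn here, read from left to right, is a hetero-Diels-Alder reaction of a diene with a heterodienophile. Partner A is `[CH2:1]=[CH:3][C:9](=[CH2:2])Br`, which bears C1, C2, C3 and C9, and partner B is `[O:6]=[CH:7]CC(F)F`, which bears O6 and C7. Reading the drawing alone, two bonds form, C2-C7 and C1-O6. C9-C3 rises to a double bond, while C2-C9, C3-C1 and C7-O6 each drop to a single bond. The product holds a six-membered ring made of O6, C1, C3, C9, C2 and C7. Bromine stays on C9, and the chain on C7 ends in a carbon that bears two fluorines.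

The forecaster reasoned that the two forming bonds should not advance in step. The forecaster argued that C7 would act as the electrophilic end of the carbonyl and that C2 would be the more nucleophilic end of the diene. C2-C7 should then be the tighter contact at the transition state, and C1-O6 should stay clearly longer. The forecaster judged that an aldehyde without a catalyst would be a poor partner for a diene, and it guessed the barrier from that. The forecaster concluded that one advanced bond and one lagging bond would put the transition state roughly midway along the path, and it judged that position central.

Now to the calculation, beginning with its conventions: unless the sentence names something else, read every energy as electronic energy at ωB97M-V/def2-TZVP on geometries from B3LYP-D3(BJ)/def2-SVP in the gas phase and every barrier as measured from the separated molecules. In the calculation, the path runs in one stage. One preliminary question is what a surrounding continuum does to the climb. Going from the gas phase to the SMD (solvation model based on density) continuum model of toluene at B3LYP-D3(BJ)/def2-SVP, in electronic energy, moves the barrier, counted from the separated molecules, by 0.7 kcal/mol: the two values count as about the same. Going from the gas phase to the SMD (solvation model based on density) continuum model of acetonitrile at B3LYP-D3(BJ)/def2-SVP, in electronic energy, raises the barrier, counted from the separated molecules, by 1.5 kcal/mol.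

How high is the climb itself? Level after level on the same structures (the saddle point and the minima on both sides, from B3LYP-D3(BJ)/def2-SVP), the barrier in electronic energy above the separated molecules in the gas phase reads 17.4 kcal/mol at B3LYP-D3(BJ)/def2-SVP, 19.5 kcal/mol at M06-2X/6-31G(d), 17.7 kcal/mol at PBE0-D3(BJ)/def2-TZVP, 23.5 kcal/mol at ωB97X-D/def2-TZVP and 22.7 kcal/mol at ωB97M-V/def2-TZVP. The blind forecast of 24.0 kcal/mol for the barrier in electronic energy above the separated molecules at ωB97M-V/def2-TZVP//B3LYP-D3(BJ)/def2-SVP in the gas phase proved 1.3 kcal/mol too high, which counts as a hit. Across the whole step, the balance between the two sides is a reaction energy that comes to -31.5 kcal/mol in electronic energy between the separate, relaxed molecules of the two sides at ωB97M-V/def2-TZVP//B3LYP-D3(BJ)/def2-SVP in the gas phase.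

The geometry of the saddle point comes next. The transition state studied here is the endo one, with the reacting atoms in a ring of six atoms. For the carbon-carbon bond, the optimised structures have C2-C7 measuring 1.54 Å at the product end of the path and C2-C7 measuring 2.03 Å at the transition state. The forecast of 2.05 Å for C2-C7 proved 0.02 Å too long, which counts as a hit. The carbon-oxygen bond appears with C1-O6 measuring 1.41 Å at the product end of the path and C1-O6 measuring 2.07 Å at the transition state. The forecast of 2.35 Å for C1-O6 proved 0.28 Å too long.

Lengths give one view of the saddle point, and electron counts give another; here charges are IAO charges and bond orders are Wiberg bond orders in the IAO basis, at B3LYP-D3(BJ)/def2-SVP. The framework of partner A shows C9-C3 with a bond order of 1.38 at the transition state, C2-C9 with a bond order of 1.40 and C3-C1 with a bond order of 1.50. In partner B the computed structure has C7-O6 with a bond order of 1.45. Charge also passes between the molecules: partner A has given up 0.20 e of charge at the transition state, and partner B has taken up 0.20 e of charge at the transition state. At the two atoms of the carbon-oxygen contact, the calculation has -0.27 e on C1 at the reactant end of the path and -0.13 e on C1 at the transition state, then -0.38 e on O6 at the reactant end of the path and -0.45 e on O6 at the transition state. For the separate partners, the gap from the HOMO of partner B to the LUMO of partner A at B3LYP-D3(BJ)/def2-SVP, 6.3 eV, is larger than the gap from the HOMO of partner A to the LUMO of partner B at B3LYP-D3(BJ)/def2-SVP, 5.5 eV.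

How far along the path does the saddle point stand? C2-C7 stands at 47% of its change in bond order at the transition state, and C1-O6 stands at 33% of its change in bond order. The two forming bonds have made 40% of their change in bond order on average. The blind forecast that the transition state would be central holds: this is a central transition state.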